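Notes to self on one change at one carbon. `[CH2:9]=[CH:6][C:4](=[N+:2]=[N-:7])C(F)(F)F` and `[CH2:9]=[CH:6][C:4](=[N+:2]=[N-:7])c1ccc(C)cc1` share a skeleton: C4 carries the diazo nitrogens N2 and N7 and a vinyl arm, C6 and C9. The third group on C4 is the variable, a trifluoromethyl group in one member and a 4-methylphenyl group in the other. Nothing else differs between the two. The drawn product of the trifluoromethyl member is `FC(F)(F)[C:4]1=[CH:6][CH2:9][N:7]=[N:2]1`, that of the 4-methylphenyl member is `Cc1ccc([C:4]2=[CH:6][CH2:9][N:7]=[N:2]2)cc1`, and each holds a ring of five atoms. Reading the labels across the arrow, C9-N7 forms, C6-C4 rises to a double bond, and C9-C6 and C4-N2 each drop to a single bond. The varied group stands on C4, one end of C6-C4, and on neither end of C9-N7. C6 lies between C4 and C9, and N2 lies between C4 and N7.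

Open questions for the pair. What does the swap at C4 do to the barrier? How long is the new bond at each transition state? Where on the path does each transition state sit? Where does each step end?

Convention for everything below: the level is ωB97M-V/def2-TZVP//B3LYP-D3(BJ)/def2-SVP in the gas phase and the energies are given in electronic energy, unless something else is named; a barrier is counted from the minimum at the reactant end of the path. For the swap at C4, going from the trifluoromethyl member to the 4-methylphenyl member lowers the barrier in electronic energy above the minimum at the reactant end of the path at ωB97M-V/def2-TZVP//B3LYP-D3(BJ)/def2-SVP in the gas phase by 1.8 kcal/mol, from 26.3 kcal/mol to 24.5 kcal/mol.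

Now the two transition states, starting with C9-N7, the one bond that forms. C9-N7 at the transition state of the trifluoromethyl member, 2.19 Å, and that bond at the transition state of the 4-methylphenyl member, 2.20 Å, are about the same.

Next, the position of each transition state on the path. For reference, bond orders are Wiberg bond orders in the IAO basis, at B3LYP-D3(BJ)/def2-SVP. Taking the trifluoromethyl member, the transition state of the trifluoromethyl member is central. Turning to the 4-methylphenyl member, the transition state of the 4-methylphenyl member is early.

Where does each step end? Both paths finish at the closed ring drawn above. The reaction energy in electronic energy between the minima at the two ends of the path at ωB97M-V/def2-TZVP//B3LYP-D3(BJ)/def2-SVP in the gas phase for the 4-methylphenyl member, -15.6 kcal/mol, is lower than that for the trifluoromethyl member, -13.0 kcal/mol.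

How far does the effect on the barrier hang on the level? The calculation also has a barrier for the trifluoromethyl member of 25.7 kcal/mol in electronic energy above the minimum at the reactant end of the path at B3LYP-D3(BJ)/def2-SVP in the gas phase. Beside it stands a barrier for the 4-methylphenyl member of 23.6 kcal/mol in electronic energy above the minimum at the reactant end of the path at B3LYP-D3(BJ)/def2-SVP in the gas phase.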